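Here is what you see at first glance: `N#Cc1c(N2CCC(CC2)O[c:4]2ccc(F)[n:5][cH:3]2)c2c(ccc(c2)F)nc1.[CH3:7]>>c1c2ncc(c(N3CCC(O[C:4]4[C@H:3]([N:5]=C(C=C4)F)[CH3:7])CC3)c2cc(c1)F)C#N`. The forecaster thought of a methyl radical attacking a ring carbon beside a ring nitrogen. The drawing shows an addition of a small carbon radical to a ring carbon of a six-membered aromatic ring.

What would that attack do to the ring? The forecaster reasoned that C3 would turn from planar to tetrahedral. The forecaster expected the unpaired electron on C4, spread over the remaining ring atoms. It argued that the ring would give up its aromatic character and, mistakenly, that the new carbon-carbon bond would repay this only in part, when such a bond is in fact worth more than a ring's aromatic stabilisation. The forecaster judged the step to be moderately exothermic with an early transition state.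

And how easily should the radical add? The forecaster pictured the methyl radical as nearly neutral in polarity, perhaps slightly nucleophilic. It reasoned that such a radical would add to an electron-poor azine more readily than to benzene. The neighbouring nitrogen should activate C3, and the fluorine should make the ring a little more electron-poor. The lone pair of the ether oxygen on C4 should help the developing radical. The forecaster concluded that the barrier would lie slightly below that of methyl adding to a plain benzene ring. You can see the last step of its thinking too: with an early transition state, the forming C3-C7 bond should be long, beyond a normal single bond.

Now you turn to the calculation. Gas-phase electronic energy is meant, measured from the isolated molecules. The origin of energies and coordinates is OrbMol v2 (a neural network potential).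

What is the barrier? The calculation returns a barrier of 5.8 kcal/mol. The blind guess of 7.0 kcal/mol for the barrier ended up 1.2 kcal/mol too high. For the energy of the whole step, next comes a -24.7 kcal/mol reaction energy between the separate, relaxed molecules of the two sides. A single initial conformer underlies the barrier.

What about the geometry? Look at the ring bonds around C3 in the drawing: the product has C4-C3 and N5-C3 as single bonds. The optimised structures show a C4-C3 distance of 1.39 Å at the path's start, C4-C3 at 1.41 Å at the transition state and C4-C3 at 1.50 Å at the path's product end. Beside them stand N5-C3 at 1.33 Å at the path's reactant end, N5-C3 at 1.35 Å at the transition state and N5-C3 at 1.45 Å at the path's product end.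

That leaves the new bond, the one that forms between the ring and the methyl carbon. Its length in the finished molecule is C3-C7 at 1.54 Å at the product end. And at the saddle point? The optimised structure shows a C3-C7 separation of 2.21 Å in the transition state. The guess of 2.29 Å for C3-C7 turned out 0.08 Å too long. The potential imitates ωB97M-V/def2-TZVPD. To agree with DFT on like steps, the energy of the separated reactants was raised by four tenths of a kcal/mol.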